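Look first at what the forecaster had on the desk: the structures, the bonds that change, the level and the medium. It saw no number of the calculation, and for the moment you see none either. Here is the step as drawn: `CCc1nn(C)c(-c2nnc(SC)s2)[c:1]1[Cl:6].c1cc[n-:3]c1>>CCc1nn(C)c(-c2nnc(SC)s2)[c:1]1-[n:3]1cccc1.[Cl-:6]`. In kind, the step is an attack of an anionic nucleophile at an aromatic carbon that bears a halogen. You can read the rest off the drawing. The substrate carries Cl6 on C1, and N3 is the charged nitrogen of the pyrrolide. C1-N3 forms and C1-Cl6 breaks, and chloride appears as the second product.

What would you make of that? The forecaster reasoned that the pyrazole itself would offer C1 poor activation. It thought that the neighbouring thiadiazole should give the main help by taking up negative charge. The forecaster judged the pyrrolide a stabilized nucleophile, since its charge should be spread across its ring.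

How close should N3 come? The forecaster reasoned that N3 would need to come close to C1 for enough charge to build up and push chloride out. It expected a short C1-N3 distance at the transition state and a clearly stretched C1-Cl6 bond.

And how high should the barrier be? The forecaster argued that the transition state would concentrate charge and would cost the partners their favourable contacts in the gas phase. It concluded that the poor electrophilicity of C1 should add to that cost.

Now leave the forecast and open the calculation. A neural network potential named OrbMol v2 supplied coordinates and energies. The measure is gas-phase free energy (298 K, 1 atm, Grimme's treatment of low modes), from the two partners' complex.

How high does the barrier lie, then? The calculation shows a barrier of 25.2 kcal/mol. The blind guess of 26.0 kcal/mol for the barrier lay 0.8 kcal/mol too high. The step as a whole carries a -34.0 kcal/mol reaction energy, from one end of the path to the other, where the products remain together as one complex. The barrier counts from a single conformer and arrangement of the partners, and a lower one is not ruled out.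

Next, the geometry, and you need one convention for it: the charges and the Wiberg bond orders stem from GFN2-xTB. Take the bond that forms, and look first at its finished form, C1-N3 measuring 1.41 Å at the path's product end. Against that stands C1-N3 measuring 1.94 Å at the saddle. The forecast of 1.85 Å for C1-N3 came out 0.09 Å too short. Beside that length goes C1-N3 with a bond order of 0.42.

Now the bond that breaks, which opens with C1-Cl6 at 1.72 Å at the reactant end of the path. Next comes C1-Cl6 with a bond order of 0.89 at the saddle point, and beside it C1-Cl6 measuring 1.79 Å at the saddle. The forecast of 2.15 Å for C1-Cl6 ended up 0.36 Å too long. The potential approximates ωB97M-V/def2-TZVPD. The energy of the saddle point was lowered by three tenths of a kcal/mol, a shift fitted to DFT on like steps.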